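Which bonds have to be made, which are lost, and between which atoms, in `CC[C:1]#[N+:2][CH2-:9].C[C:6](C)=[CH:7]C(=O)C(F)(F)F>>CC[C:1]1=[N:2][CH2:9][C:6](C)(C)[C@@H:7]1C(=O)C(F)(F)F`?

The step drawn here, read from left to right, is a 1,3-dipolar cycloaddition of a nitrile ylide to an alkene.

What are the two molecules on the left? One of them, `[CH2-:9][N+:2]#[C:1]CC`, is the nitrile ylide, a chain of C1, N2 and C9 with a triple bond between C1 and N2. N2 carries a formal positive charge and C9 a formal negative charge. C1 bears an ethyl group, and C9 bears two hydrogens. The other, `C[C:6](C)=[CH:7]C(=O)C(F)(F)F`, is the alkene, with its double bond between C6 and C7. C6 bears two methyl groups. C7 bears one hydrogen and a carbonyl group, whose carbon carries a trifluoromethyl group.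

Which bonds are new on the right? C1-C7 forms, joining the ylide carbon with the ethyl group to the alkene carbon with the carbonyl group. C9-C6 forms, joining the methylene end of the ylide to the alkene carbon with the two methyl groups.

What has changed among the bonds already there? No bond breaks. C7-C6 drops to a single bond. The link between C1 and N2 is triple on the left and double on the right, and the formal charges on N2 and C9 are gone.

What is the product? It is `CC[C:1]1=[N:2][CH2:9][C:6](C)(C)[C@@H:7]1C(=O)C(F)(F)F`, one neutral molecule built on a ring of five atoms, four carbons and one nitrogen. From C1 the ring runs through N2, C9, C6 and C7 and back to C1. C7 is a stereocentre, drawn with one defined configuration.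

One set of geometries, optimised at B3LYP-D3(BJ)/def2-SVP, serves both levels; reaction energies are differences between the separate, relaxed molecules of the two sides; the comparison is of electronic energies in the gas phase. At B3LYP-D3(BJ)/def2-SVP this step's reaction energy is -65.3 kcal/mol; at ωB97M-V/def2-TZVP it is -72.8 kcal/mol, a shift of -7.5 kcal/mol. Over 262 counted steps of this class, the same change of level shifts the reaction energy by -6.6 kcal/mol in the median, by -7.9 kcal/mol to -5.8 kcal/mol in eight of ten; this step is among those counted and lies inside that span. Given a further step of the class, the class's rule gives its reaction energy at ωB97M-V/def2-TZVP as the one at B3LYP-D3(BJ)/def2-SVP less 6.6 kcal/mol, with a margin of 1.3 kcal/mol, that span's farthest reach from its median; what the margin covers is the shift's spread among the counted steps, not the error of either level. On this step: -65.3 kcal/mol less 6.6 kcal/mol gives -71.9 kcal/mol; the calculation at ωB97M-V/def2-TZVP has -72.8 kcal/mol; 0.9 kcal/mol apart, inside the margin.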